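The bonds to make in `C1CC1[N+:4](=[CH2:3])[O-:8].CO/[CH:1]=[CH:5]/C#N>>CO[C@@H:1]1[O:8][N:4](C2CC2)[CH2:3][C@H:5]1C#N` are C3-C5 and O8-C1. In the same step C3-N4 drops to a single bond and C5-C1 drops to a single bond. As drawn, from left to right, this step is a 1,3-dipolar cycloaddition of a nitrone to an alkene. Reading the drawing as a chemist planning the work, the carbon C3 of the nitrone bonds to C5, the alkene carbon that bears the cyano group, and the oxygen O8 bonds to C1, the alkene carbon that bears the methoxy group. The cyclopropyl group stays on N4. The drawn product holds a ring of five atoms: O8, N4, C3, C5 and C1. The transition state on this path is endo, with the cyano group as the reference group.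

Anyone deciding how to run this reaction wants one number for the barrier, and one saddle point can be quoted as several. How high is it? Which kind of energy is being quoted, and from which starting point is it counted?

As a working convention, the level is ωB97M-V/def2-TZVP//B3LYP-D3(BJ)/def2-SVP in the gas phase, the energies are given in electronic energy and a barrier is counted from the separated molecules, unless something else is named. On that footing the step has an 8.4 kcal/mol barrier above the separated molecules, in electronic energy at ωB97M-V/def2-TZVP//B3LYP-D3(BJ)/def2-SVP in the gas phase.

Now the other kinds of energy, one at a time. Zero-point energy is the vibrational energy that a molecule keeps even at absolute zero. With that term in place the step shows a 9.5 kcal/mol barrier above the separated molecules, in electronic energy with zero-point energy at ωB97M-V/def2-TZVP//B3LYP-D3(BJ)/def2-SVP in the gas phase. Enthalpy comes next, and there the step shows a 9.0 kcal/mol barrier above the separated molecules, in enthalpy at ωB97M-V/def2-TZVP//B3LYP-D3(BJ)/def2-SVP in the gas phase.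

How high does the same saddle point stand in free energy? The harmonic treatment gives a 22.3 kcal/mol barrier above the separated molecules, in free energy (harmonic, 1 atm) at ωB97M-V/def2-TZVP//B3LYP-D3(BJ)/def2-SVP in the gas phase. Handling the low modes after Grimme gives a 22.8 kcal/mol barrier above the separated molecules, in free energy (low modes after Grimme, 1 atm) at ωB97M-V/def2-TZVP//B3LYP-D3(BJ)/def2-SVP in the gas phase. The standard state is the remaining setting. On the molar standard state, the harmonic treatment gives a 20.4 kcal/mol barrier above the separated molecules, in free energy (harmonic, 1 M) at ωB97M-V/def2-TZVP//B3LYP-D3(BJ)/def2-SVP in the gas phase. The low-mode treatment on that same standard state gives a 20.9 kcal/mol barrier above the separated molecules, in free energy (low modes after Grimme, 1 M) at ωB97M-V/def2-TZVP//B3LYP-D3(BJ)/def2-SVP in the gas phase.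

All of these count from the separated molecules. The reactant end of the path is a complex of the two partners, a minimum and a starting point of its own. Counted from there, the step has a 16.2 kcal/mol barrier above the complex of the two partners, in electronic energy at ωB97M-V/def2-TZVP//B3LYP-D3(BJ)/def2-SVP in the gas phase. The same complex as zero gives a 19.2 kcal/mol barrier above the complex of the two partners, in free energy (harmonic, 1 M) at ωB97M-V/def2-TZVP//B3LYP-D3(BJ)/def2-SVP in the gas phase. How far apart do the two zeros lie? Counted from the complex of the two partners the barrier in electronic energy at B3LYP-D3(BJ)/def2-SVP in the gas phase is 10.1 kcal/mol higher than counted from the separated molecules. One caution: in a basis of this size each partner borrows the other's basis functions once the two are close, which lowers the complex and the transition state by a few kcal/mol against the separated molecules (basis-set superposition).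

Where does the step lead? The step shows a reaction energy that comes to -15.4 kcal/mol between the minima at the two ends of the path, in electronic energy at B3LYP-D3(BJ)/def2-SVP in the gas phase. The path ends with a reaction energy that comes to -23.1 kcal/mol between the minima at the two ends of the path, in electronic energy at ωB97M-V/def2-TZVP//B3LYP-D3(BJ)/def2-SVP in the gas phase.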